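Notes to self, so I can rebuild this case from the structures alone. The forecaster could see the two structures, the bonds that change, the level and the medium, and it saw no number from the calculation. The step as drawn is `C[CH:9]=[N+:5]=[N-:8].C[Si](C)(C)OC[C:4]#[CH:2]>>C[Si](C)(C)OC[C:4]1=[CH:2][N:8]=[N:5][C@@H:9]1C`. As drawn, from left to right, this step is a 1,3-dipolar cycloaddition of a diazo compound to an alkyne. Partner A is `C[CH:9]=[N+:5]=[N-:8]`, which bears N5, N8 and C9, and partner B is `[CH:2]#[C:4]CO[Si](C)(C)C`, which bears C2 and C4.

Reading the drawing: partner A has N8 at one end of its chain and C9 at the other, with N5 in the middle, and C9 carries a methyl group. Partner B has a triple bond between C4 and C2. C2 is the terminal carbon, and C4 carries a methylene group that leads through oxygen to the trimethylsilyl group. Two bonds form, C9-C4 and N8-C2, while C9-N5 drops to a single bond and C4-C2 drops to a double bond. The product has a five-membered ring running C9, N5, N8, C2, C4, and C9 ends up as a stereocentre with its methyl group and one hydrogen.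

The forecaster reasoned that the methyl group on C9 would make the carbon end of partner A the more reactive end. It expected C9-C4 to be the shorter forming bond and N8-C2 the longer one. The forecaster judged the alkyne of partner B to be unactivated. It reasoned that the methyl group and the silyloxymethyl group would each add some cost to the barrier. It guessed a value for that barrier and a length for each forming bond. The forecaster concluded that long forming bonds and an exothermic ring closure meant an early transition state.

Now the calculation, geometry to begin with. Along the path the bonds change in one stage. On the carbon-carbon contact, the optimised saddle point has C9-C4 at 2.25 Å at the transition state, and the forecast of 2.15 Å for C9-C4 was 0.10 Å too short, which counts as a hit. N8-C2 at 2.35 Å is the figure for the nitrogen-carbon contact. The forecast of 2.45 Å for N8-C2 was 0.10 Å too long, which counts as a hit. For scale, the calculation has C9-C4 at 1.50 Å at the product end of the path and N8-C2 at 1.43 Å.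

Next, energies. What follows is electronic energy at ωB97M-V/def2-TZVP on geometries from B3LYP-D3(BJ)/def2-SVP in the gas phase, with each barrier counted from the separated molecules, wherever nothing else is named. Across the whole step the calculation has a -60.0 kcal/mol reaction energy between the separate, relaxed molecules of the two sides, in electronic energy at ωB97M-V/def2-TZVP//B3LYP-D3(BJ)/def2-SVP in the gas phase. For the orbitals, partner A has the HOMO of partner A at -5.7 eV at B3LYP-D3(BJ)/def2-SVP and the LUMO of partner A at -1.2 eV at B3LYP-D3(BJ)/def2-SVP. Partner B has the HOMO of partner B at -7.2 eV at B3LYP-D3(BJ)/def2-SVP and the LUMO of partner B at 0.5 eV at B3LYP-D3(BJ)/def2-SVP. Across the pair, the gap from the HOMO of partner A to the LUMO of partner B at B3LYP-D3(BJ)/def2-SVP, 6.2 eV, and the gap from the HOMO of partner B to the LUMO of partner A at B3LYP-D3(BJ)/def2-SVP, 6.0 eV, are about the same. Reaching the saddle-point shapes takes work, and the electronic distortion energy of partner B at B3LYP-D3(BJ)/def2-SVP in the gas phase, 10.1 kcal/mol, is smaller than that of partner A, 15.8 kcal/mol. Against that work stands an electronic interaction energy of -16.8 kcal/mol between the two distorted partners at the transition state at B3LYP-D3(BJ)/def2-SVP in the gas phase. One value for the climb is a barrier that comes to 9.0 kcal/mol above the separated molecules, in electronic energy at B3LYP-D3(BJ)/def2-SVP in the gas phase. The second value is a barrier that comes to 13.3 kcal/mol above the separated molecules, in electronic energy at ωB97M-V/def2-TZVP//B3LYP-D3(BJ)/def2-SVP in the gas phase, and the blind forecast of 14.0 kcal/mol for the barrier in electronic energy above the separated molecules at ωB97M-V/def2-TZVP//B3LYP-D3(BJ)/def2-SVP in the gas phase was 0.7 kcal/mol too high, which counts as a hit.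

Last question: how far along is the saddle point? The charges are IAO charges and the bond orders are of Wiberg's kind, in the IAO basis, at B3LYP-D3(BJ)/def2-SVP. The forming bonds appear as C9-C4 with a bond order of 0.30 at the transition state and N8-C2 with a bond order of 0.25. The bonds already present in the partners appear as C9-N5 with a bond order of 1.31, C4-C2 with a bond order of 2.57 and N5-N8 with a bond order of 2.29. Between the partners, partner A has given up 0.11 e of charge at the transition state, and partner B has taken up 0.11 e of charge at the transition state. On progress, C9-C4 stands at 29% of its change in bond order at the transition state, and N8-C2 stands at 22% of its change in bond order. On average the two forming bonds stand at 26% of their change in bond order. The blind forecast that the transition state would be early holds: this is an early transition state.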